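`COC(=O)c1ccc([C:7]2=[CH:1][O:4][C:3]2(C)C)cc1>>COC(=O)c1ccc([C:7]([CH:1]=[O:4])=[C:3](C)C)cc1`

`CCOC(=O)[C:7]1=[CH:1][O:4][C:3]1(C)C>>CCOC(=O)[C:7]([CH:1]=[O:4])=[C:3](C)C`

Each of the two reactions drawn here, read from left to right, is a four-electron ring opening of a 2H-oxete.

The single change between the two structures is the group on C7. In the 4-(methoxycarbonyl)phenyl member a carbon of a benzene ring is bonded to C7, and a methyl ester stands on the opposite carbon of that benzene ring; in the ethoxycarbonyl member the carbonyl carbon of an ethyl ester is bonded directly to C7. Each reactant contains a ring of four atoms, three carbons and one oxygen, with one carbon-carbon double bond in the ring. In both, C7 is doubly bonded to C1, which bears one hydrogen; O4 links C1 to C3; and C3 carries two methyl groups and closes the ring through its single bond to C7. The one bond that breaks is O4-C3, and this opens the ring. C1-C7 drops to a single bond, while O4-C1 and C7-C3 each rise to a double bond. The changed group therefore stands on a reacting atom and next to C3, an end of the breaking bond; C7 keeps the same three neighbours, and the bond to the group is drawn single on both sides. Each product is an open-chain aldehyde, with C1 as the aldehyde carbon and O4 as its oxygen. C7 carries that aldehyde carbon and the member's group, and it is doubly bonded to C3, which retains both methyl groups.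

No structure is optimised anew in the solvent model: the geometries are the gas-phase ones; all barriers here are electronic energies from one level, B3LYP-D3(BJ)/def2-SVP; the two barriers have the same kind of zero: the reactant at its lowest located minimum; gaps of 1.0 kcal/mol or less are left uncalled.

The 4-(methoxycarbonyl)phenyl member's barrier stands at 24.0 kcal/mol and the ethoxycarbonyl member's at 20.0 kcal/mol in the gas phase: the two lie 4.0 kcal/mol apart, and the ethoxycarbonyl member has the lower barrier.

For the 4-(methoxycarbonyl)phenyl member the barrier in a conductor-like polarizable continuum model of toluene is 22.8 kcal/mol, for the ethoxycarbonyl member it is 19.0 kcal/mol; the ethoxycarbonyl member's is the lower by 3.8 kcal/mol.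

Set against the gas phase, the conductor-like model of toluene moves the 4-(methoxycarbonyl)phenyl member's barrier by -1.2 kcal/mol and the ethoxycarbonyl member's by -1.0 kcal/mol; with its sign, as the ethoxycarbonyl member's barrier less the 4-(methoxycarbonyl)phenyl member's, the gap reads -4.0 kcal/mol and then -3.8 kcal/mol: a move of 0.2 kcal/mol.

Across 368 counted pairs of 264 reactions in this class, the sizes of the moves have these medians: 1.0 kcal/mol for a barrier, 0.2 kcal/mol for a gap; for eight of ten gaps the move is 0.5 kcal/mol or less; of the 296 pairs whose gap is called in the gas phase, the order in the conductor-like model of toluene is the same in 289, the reverse in none and too close to call in 7; this pair is one of those counted.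

As for a further pair of this class, carry the gap over from the gas phase to the conductor-like model of toluene unchanged and allow 0.5 kcal/mol, which covers eight cases of ten; a barrier by itself moves by 1.0 kcal/mol in the median, at least twice as far as a gap (0.2 kcal/mol); what is counted is what the change of medium does to a pair's gap, not the error of the continuum model.

Here the gap moves by 0.2 kcal/mol, which is within the allowance of 0.5 kcal/mol; the pair's order holds: the ethoxycarbonyl member has the lower barrier in the gas phase and in the conductor-like model of toluene.

How often such an estimate holds was counted on some computed cases of the class; for further cases it may hold less often.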